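`CO[C:6]1=[CH:4][CH:3]=[CH:1]C1.O=C[CH:7]=[CH2:2]>>CO[C@@:6]12C[C@@H:1]([CH:3]=[CH:4]1)[CH2:2][C@H:7]2C=O`

`C[C:6]1=[CH:4][CH:3]=[CH:1]C1.O=C[CH:7]=[CH2:2]>>C[C@@:6]12C[C@@H:1]([CH:3]=[CH:4]1)[CH2:2][C@H:7]2C=O`

Read from left to right, both reactions drawn here are of one class: each is a Diels-Alder reaction.

Same in both reactions: one molecule is acrolein, with the formyl group on C7 and C2 as its methylene end. The other is a substituted cyclopentadiene, a five-membered carbon ring with double bonds at C6-C4 and C3-C1 and an unlabelled ring methylene linking C1 back to C6. Two bonds form, C6-C7 and C1-C2. No bond breaks outright. C6-C4 drops to a single bond, C3-C1 drops to a single bond, C7-C2 drops to a single bond, and C4-C3 rises to a double bond.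

The one change: the methoxy member has a methoxy group on C6, attached through its oxygen, and the methyl member has a methyl group on C6. The changed group therefore sits directly on a reacting atom, which gains the new bond to C7.

Each product is a bridged bicycle. A new six-membered ring runs C6, C4, C3, C1, C2, C7, and the unlabelled methylene bridges C1 and C6. C6 is a bridgehead carrying the changed group, C1 is the other bridgehead, and C7, next to C6, carries the formyl group. The ring double bond in the product is C4-C3.

Which barrier is the lower is said only for gaps over 1.0 kcal/mol; for either member a barrier is the height above the separated molecules; all barriers here are electronic energies in the gas phase; one set of geometries, from B3LYP-D3(BJ)/def2-SVP, serves both levels.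

At M06-2X/def2-TZVP one finds a barrier of 9.1 kcal/mol for the methoxy member and of 10.8 kcal/mol for the methyl member, a gap of 1.7 kcal/mol with the methoxy member as the lower.

For the methoxy member the barrier at ωB97M-V/def2-TZVP is 9.9 kcal/mol, for the methyl member it is 11.5 kcal/mol, a gap of 1.6 kcal/mol with the methoxy member as the lower.

Between M06-2X/def2-TZVP and ωB97M-V/def2-TZVP the two barriers move by +0.8 kcal/mol (the methoxy member) and +0.7 kcal/mol (the methyl member): the gap (the methyl member's barrier less the methoxy member's) goes from +1.7 kcal/mol to +1.6 kcal/mol and so moves by 0.1 kcal/mol.

For the 3,577 pairs counted in this class, which 3,821 reactions make up, by size, the median move is 0.8 kcal/mol for a barrier and 0.2 kcal/mol for a gap, and eight gaps of ten move by 0.3 kcal/mol or less; counted over the 1,957 pairs whose gap is called at M06-2X/def2-TZVP: the same order at ωB97M-V/def2-TZVP in 1,832, the other order in none, too close to call in 125; this pair is one of those counted.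

When a further pair of the class is taken up, the estimate of the gap at ωB97M-V/def2-TZVP is the gap at M06-2X/def2-TZVP, to within 0.3 kcal/mol in eight cases of ten; the barriers themselves move at least twice as far: 0.8 kcal/mol in the median against 0.2 kcal/mol; what is counted is how the change of level carries through a pair, not the error of either level.

Here the gap moves by 0.1 kcal/mol and so lies within the 0.3 kcal/mol that eight of ten keep; the order of the two holds, with the methoxy member the lower at M06-2X/def2-TZVP as at ωB97M-V/def2-TZVP.

How often such an estimate holds was counted on some computed cases of the class; for further cases it may hold less often.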